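`CC/[C:4]([CH3:3])=[CH:6]/[C:9](C)=[O:1]>>CC[C:4](=[CH2:3])/[CH:6]=[C:9](/C)[OH:1]` is the ethyl member, and `CO/[C:4]([CH3:3])=[CH:6]/[C:9](C)=[O:1]>>CO[C:4](=[CH2:3])/[CH:6]=[C:9](/C)[OH:1]` is the methoxy member. One class holds both reactions shown: taken from left to right as drawn, either one is a [1,5] sigmatropic shift of hydrogen from a methyl group, cis to the carbonyl group, to the oxygen of an enone or enal, giving a dienol.

Both members make the same change at the same named atoms. On the left-hand side stands an enone: the methyl carbon C3 is bonded to C4, C4 is double-bonded to C6, C6 is joined to C9, and C9 carries the carbonyl oxygen O1. On the right-hand side stands a dienol, with O1 now a hydroxyl oxygen. The right-hand side has the H3-O1 bond, which the left-hand side lacks, and the H3-C3 bond is gone. C3-C4 and C6-C9 each rise to a double bond, while C4-C6 and C9-O1 each drop to a single bond. The one group that differs is the group on C4: an ethyl group in the ethyl member and a methoxy group in the methoxy member, on both sides of each reaction. It sits directly on C4, an atom whose bonds change.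

Lower means further towards the negative; at 1.0 kcal/mol or less apart, two reaction energies are too close to call; structures are not part of the comparison: reactants and products are those optimised at B3LYP-D3(BJ)/def2-SVP for both levels; what is compared throughout is the electronic reaction energy in the gas phase; a reaction energy is, for both members, the difference between the reactant and the product, each at its lowest located minimum, left-hand side subtracted from right-hand side. The ethyl member has a reaction energy of 12.0 kcal/mol at B3LYP/def2-SVP, the methoxy member one of 9.5 kcal/mol, so that the methoxy member lies 2.5 kcal/mol lower. At B3LYP-D3(BJ)/def2-SVP, 11.8 kcal/mol is computed as the reaction energy of the ethyl member, 9.4 kcal/mol as that of the methoxy member: a difference of 2.4 kcal/mol, and the methoxy member lies lower. The difference, the methoxy member's reaction energy less the ethyl member's, is what a formal exchange would cost or give: the methoxy member's reaction forwards together with the ethyl member's backwards. On going from B3LYP/def2-SVP to B3LYP-D3(BJ)/def2-SVP the reaction energy of the ethyl member shifts by -0.2 kcal/mol, the one of the methoxy member by -0.1 kcal/mol; that takes the difference from -2.5 kcal/mol to -2.4 kcal/mol: a change of 0.1 kcal/mol. Within the class (148 counted pairs from 120 reactions), 0.3 kcal/mol is the median size of a difference's change, 0.3 kcal/mol that of a reaction energy's shift; in eight pairs out of ten the change is 0.9 kcal/mol or less; for the 95 pairs that can be ranked at B3LYP/def2-SVP, the ranking at B3LYP-D3(BJ)/def2-SVP is the same in 77, reversed in none and too close to call in 18; this pair is one of the pairs counted for the class. If a pair is a new one of this class, take the difference as it stands at B3LYP/def2-SVP and use that value at B3LYP-D3(BJ)/def2-SVP: eight pairs out of ten stay within 0.9 kcal/mol; the lower member stays the lower in 77 of 95 pairs that can be ranked; in this class one reaction energy alone shifts no more than a difference changes: 0.3 kcal/mol against 0.3 kcal/mol in the median; agreement between the two settings is counted; the accuracy of either level is a separate matter. Carried over unchanged, this pair's difference would be off by 0.1 kcal/mol, within the 0.9 kcal/mol allowed; and the methoxy member keeps the lower reaction energy from B3LYP/def2-SVP to B3LYP-D3(BJ)/def2-SVP.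

How often such an estimate holds was counted on some computed cases of the class; for further cases it may hold less often.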